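Which bonds have to be made and broken to get from left to right in `CC(=O)OC[C:6]([N-:8][N+:3]#[C:7]C)=[O:5]>>CC(=O)OC[c:6]1[n:8][n:3][c:7](C)[o:5]1`?

As drawn, from left to right, this step is a ring closure of an N-acyl nitrile imine to a 1,3,4-oxadiazole.

One bond has to be made, C7-O5. Breaking here means losing multiple-bond character alone: C6-O5 drops to a single bond, and C7-N3 goes from a triple to a double bond. N8-C6 rises to a double bond.

Now look at each side of the arrow in turn. The reactant is an open chain, neutral overall, with formal charges on its two adjacent nitrogens: plus on N3, minus on N8. O5 is the carbonyl oxygen of the acyl group, and C6 is the carbonyl carbon. C7 is the carbon of the triple bond.

The product is a neutral molecule that carries no formal charges. It holds a five-membered ring of two carbons, two nitrogens and one oxygen. The new bond C7-O5 closes that ring, and O5 becomes the ring oxygen.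

C7 bears a methyl group. C6 bears a methylene group that carries an acetate ester.

The geometries, the harmonic frequencies and the energies all come from one level, B3LYP-D3(BJ)/def2-SVP in the gas phase; both reaction energies are differences between the reactant and the product, each at its lowest located minimum, product side less reactant side; the class is one in which one molecule becomes another. The electronic reaction energy of this step, -29.4 kcal/mol, becomes -27.6 kcal/mol with zero-point energy: the correction amounts to +1.8 kcal/mol. With the count of molecules unchanged no vibration is won from free motion or lost to it; each vibration holds zero-point energy even at absolute zero, and the correction comes from how stiff the vibrations are on either side. For the 14,077 computed steps of whatever class in which one molecule becomes another, the largest with 26 non-hydrogen atoms, 0.0 kcal/mol is the median correction, and from -0.9 kcal/mol to +1.8 kcal/mol lie four in five; a step of an unknown class can go by its electronic reaction energy alone, give or take 1.8 kcal/mol. Among 134 counted steps of this class the median correction is +1.6 kcal/mol; +1.5 kcal/mol to +1.9 kcal/mol holds four in five; this step's own correction lies inside that range. The reaction energy with zero-point energy of a further step of this class is estimated by its electronic reaction energy plus 1.6 kcal/mol, the margin being 0.3 kcal/mol (how far that range reaches from its median); a margin here is on the correction alone, not on the reaction energy's own accuracy. On this step the coarser rule adds nothing: -29.4 kcal/mol against -27.6 kcal/mol computed, 1.8 kcal/mol apart, inside the coarser rule's margin of 1.8 kcal/mol. The class's rule, worked likewise: -29.4 kcal/mol plus 1.6 kcal/mol gives -27.8 kcal/mol, 0.2 kcal/mol from the computed -27.6 kcal/mol, inside the class's margin of 0.3 kcal/mol; the nearer estimate is the class's. On the same geometries the more reliable ωB97M-V/def2-TZVP gives this step an electronic reaction energy of -37.8 kcal/mol.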